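`C[C:5]1(C)[C:3](=O)[O:8][C@@H:7]1c1ccncc1>>C[C:5](C)=[CH:7]c1ccncc1.O=[C:3]=[O:8]`

`COc1ccccc1[C@H:7]1[O:8][C:3](=O)[C:5]1(C)C>>COc1ccccc1[CH:7]=[C:5](C)C.O=[C:3]=[O:8]`

The two reactions shown share their class: either one, taken from left to right as drawn, is a loss of carbon dioxide from a beta-lactone ([2+2] cycloreversion to an alkene).

The 4-pyridyl member and the 2-methoxyphenyl member both have one molecule on the left-hand side and two on the right-hand side. Each left-hand molecule contains a four-membered lactone ring. Its ring atoms are C3, O8, C7 and C5; C3 carries a carbonyl oxygen, C5 two methyl groups, and C7 a hydrogen and an aromatic ring. Each right-hand side consists of an alkene and carbon dioxide. C5-C3 breaks and C7-O8 breaks, so the ring is open on the right-hand side and its atoms are shared between two molecules: C5 and C7 in the alkene, C3 and O8 in carbon dioxide. C5-C7 rises to a double bond, and O8-C3 rises to a double bond. The one group that is changed is the aromatic ring on C7. It is bonded directly to C7, an atom whose bonds change, on both sides of the reaction: on the lactone ring at the left, on the alkene carbon at the right. In the 4-pyridyl member this group is a six-membered ring with one nitrogen, which stands opposite the ring carbon bonded to C7. In the 2-methoxyphenyl member it is a benzene ring whose methoxy group stands on the ring carbon next to the one bonded to C7. The nitrogen and the methoxy group are each separated from C7 by ring atoms.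

Which member has the lower, that is the more negative, reaction energy is said only for differences above 1.0 kcal/mol; one definition serves both members: right-hand side less left-hand side, taken between the separate, relaxed molecules of the two sides; the level B3LYP-D3(BJ)/def2-SVP and electronic energy are common to the four reaction energies; the four numbers rest on the structures optimised in the gas phase.

In the gas phase, -10.9 kcal/mol is computed as the reaction energy of the 4-pyridyl member, -7.5 kcal/mol as that of the 2-methoxyphenyl member; the difference comes to 3.4 kcal/mol, and the lower value belongs to the 4-pyridyl member.

For the reaction energy in a conductor-like polarizable continuum model of acetonitrile the calculation returns -8.5 kcal/mol for the 4-pyridyl member and -5.9 kcal/mol for the 2-methoxyphenyl member; the 4-pyridyl member's reaction energy is the lower of the two, by 2.6 kcal/mol.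

The difference, the 2-methoxyphenyl member's reaction energy less the 4-pyridyl member's, is itself a reaction energy: that of a formal exchange, the 2-methoxyphenyl member's reaction run forwards and the 4-pyridyl member's run backwards.

Between the gas phase and the conductor-like model of acetonitrile the shifts in reaction energy are +2.4 kcal/mol for the 4-pyridyl member, +1.6 kcal/mol for the 2-methoxyphenyl member; the difference between the two changes by 0.8 kcal/mol, from +3.4 kcal/mol to +2.6 kcal/mol.

From 106 reactions of this class 196 pairs were formed and counted: a pair's difference changes by a median of 0.6 kcal/mol, against 2.7 kcal/mol for a reaction energy alone, both as sizes; in eight pairs out of ten the change is 1.0 kcal/mol or less; 140 pairs can be ranked in the gas phase, and in the conductor-like model of acetonitrile the ranking is unchanged in 120, reversed in none and lost, as too close, in 20; that count includes this pair.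

In the case of one more pair from this class, no correction is applied: the difference in the gas phase is taken over in the conductor-like model of acetonitrile, and eight times out of ten that misses by 1.0 kcal/mol or less; the lower member stays the lower in 120 of 140 pairs that can be ranked; the 0.6 kcal/mol of a difference compares with 2.7 kcal/mol for a reaction energy on its own: at least double; the accuracy of the continuum model is not what these counts test.

For this pair the rule is off by 0.8 kcal/mol, a miss within the 1.0 kcal/mol that covers eight pairs in ten; the ranking is the same both times: the 4-pyridyl member lies lower in the gas phase and in the conductor-like model of acetonitrile.

How often such an estimate holds was counted on some computed cases of the class; for further cases it may hold less often.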